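A: Start with the chain as drawn, `[H]\[N:1]=[N:2]/[C:7](N)=[C:8](N)\[CH:4]=[N:5]/[H]`. N1 and N2 are the two nitrogens of an azo group, and N2 is bonded to C7. C7 and C8 share a double bond, and each carries an amino group. C8 is bonded to C4, the carbon of an imine whose nitrogen is N5.

B: And the product?

A: `N[C@@:8]12[NH:5][C@@H:4]1[N:2]([NH-:1])[C:7]2=[NH2+]`. The new bond C4-N2 closes a ring of four atoms: N2, C7, C8 and C4. The new bond C8-N5 closes a ring of three atoms: C8, N5 and C4. The two rings share the edge between C8 and C4. As drawn, N1 carries a negative formal charge, and the nitrogen doubly bonded to C7 carries a positive one.

B: What would one say from the structures alone?

A: A forecaster who saw no number expected a costly step. It reasoned that two small rings are built, that the conjugation of the chain is given up and that formal charges arise with nothing around them. The forecaster concluded that the transition state should lie toward the product side, since these costs would have to be paid before a minimum can appear.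

B: And the sequence of the two closures?

A: The forecaster thought that N2 would attack C4, the imine carbon, as the opening event. It expected C8 to reach N5 only once the ring of four atoms was largely in place. The forecaster pictured two distinguishable stages around a single transition state.

B: Then walk the path. Conventions, please.

A: On the energies, unless something else is named, an energy here is an electronic energy at B3LYP-D3(BJ)/def2-SVP in the gas phase, and a barrier is counted from the minimum at the reactant end of the path. On the bonds, by bond order is meant the Wiberg bond order in the IAO basis.

B: Where do the two pairs of atoms stand at the start of the stretch?

A: Look at both gaps: 1% into the stretch of the path in which the bonds change, the electronic energy at B3LYP-D3(BJ)/def2-SVP in the gas phase stands at 20.0 kcal/mol above the minimum at the reactant end of the path; C8-N5 is 2.43 Å long (bond order 0.05), C4-N2 is 2.27 Å long (0.09).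

B: The next thing to look at is the top of the profile. Where is it?

A: At the summit the calculation finds this: 78% into that stretch the energy stands at 64.1 kcal/mol; C8-N5 is 1.97 Å long (bond order 0.48), C4-N2 is 1.56 Å long (0.81).

B: So what is the position of the saddle point?

A: The blind forecast that the transition state would be late holds: judged by how far the bond changes have come, the transition state is late.

B: Now the two closures against each other.

A: Regarding their sequence, the forecast that C4-N2 would change before C8-N5 along the path holds: along the path C4-N2 changes before C8-N5.

B: Does the profile break into separate parts?

A: As to its shape, the forecast that the path would run in two stages does not hold: the path runs in one stage.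

B: That leaves the height of the climb.

A: The path itself has a 64.1 kcal/mol barrier in electronic energy above the minimum at the reactant end of the path at B3LYP-D3(BJ)/def2-SVP in the gas phase. A single-point energy on the same geometries yields a 64.5 kcal/mol barrier in electronic energy above the minimum at the reactant end of the path at ωB97M-V/def2-TZVP//B3LYP-D3(BJ)/def2-SVP in the gas phase.

B: And the estimate made without numbers?

A: For the height, the blind forecast of 55.0 kcal/mol for the barrier in electronic energy above the minimum at the reactant end of the path at B3LYP-D3(BJ)/def2-SVP in the gas phase lies 9.1 kcal/mol under the calculated value.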